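Bonds to make and break in `FC(F)/[N:4]=[CH:2]/[C:8]1=[C:9]([CH3:3])CCC1>>FC(F)[NH:4]/[CH:2]=[C:8]1/CCC[C:9]1=[CH2:3]`: H3-N4 forms, H3-C3 breaks.

As drawn, from left to right, this step is a [1,5] sigmatropic shift of hydrogen from a methyl group, cis to the imine carbon and facing the lone pair of nitrogen, to the nitrogen of a 1-azadiene, giving a dienamine.

Notes on the reactant: it is a cyclopentene, with both substituents on the carbons of its ring double bond, C9-C8. C9 holds the methyl group, whose carbon C3 bears H3 and two further hydrogens. C8 holds C2, the imine carbon, which bears one hydrogen and is double-bonded to N4. Besides C2, N4 bears the difluoromethyl group, whose carbon has one hydrogen and two fluorines. The three remaining ring atoms are methylene groups linking C9 to C8. Read along the reacting atoms, the chain is C3, C9, C8, C2, N4, with H3 at one end and the lone pair of N4 at the other.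

Along that chain, C3-C9 rises to a double bond and C8-C2 rises to a double bond. C9-C8 drops to a single bond and C2-N4 drops to a single bond.

New in the product: two exocyclic double bonds on neighbouring ring carbons, C3 as a methylene end on C9, and N4 bearing the former H3, C2 and the difluoromethyl group.

Both barriers count from the reactant at its lowest located minimum, at B3LYP-D3(BJ)/def2-SVP, with geometries and harmonic frequencies of that level, as an ideal gas at 298.15 K and 1 atm; in this class one molecule passes through the saddle point.

Zero-point energy, thermal enthalpy and entropy all change on the way up; the first two changes, and minus the temperature times the third, make the electronic barrier a free energy of activation.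

This step's barrier is 30.0 kcal/mol in electronic energy and 26.9 kcal/mol in free energy: a correction of -3.1 kcal/mol.

193 steps counted for the class: a median correction of -1.8 kcal/mol, four in five between -2.2 kcal/mol and -1.2 kcal/mol; this step's correction lies under that range.

With only the electronic barrier of a further step in hand: take off 1.8 kcal/mol, keep 0.6 kcal/mol as margin; at least four of five counted steps lay inside.

Applied here the rule yields 28.2 kcal/mol, the calculation 26.9 kcal/mol; that leaves 1.3 kcal/mol, which is outside the margin.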